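What did the forecaster have on its desk? It could see the structures, the bonds that change, the level and the medium. It could see no number of the calculation, no energy, no length and no charge. You sit in the same seat now. Look at the step as drawn: `C[N-:7][N+:1]#[C:5]c1ccc(F)cc1.COC[C:3]#[CH:4]>>COC[c:3]1[c:5](-c2ccc(F)cc2)[n:1][n:7](C)[cH:4]1`. The step drawn here, read from left to right, is a 1,3-dipolar cycloaddition of a nitrile imine to an alkyne. Partner A is `C[N-:7][N+:1]#[C:5]c1ccc(F)cc1`, which bears N1, C5 and N7, and partner B is `[CH:4]#[C:3]COC`, which bears C3 and C4.

Read the drawing with me. C5 carries the fluorophenyl ring and N7 carries a methyl group, with N1 between them. In partner B the methoxymethyl group stands on C3, and C4 is the terminal carbon with its hydrogen. Two bonds form, C5-C3 and N7-C4, and they close a ring of five atoms: C3, C5, N1, N7 and C4.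

What could anyone make of that without a computer? The forecaster reasoned that the ring closure would be strongly downhill, and it concluded that the transition state should sit early. How high should the barrier be? The forecaster judged the dipole to be reactive and the alkyne to be only weakly activated. It argued that joining C5 to the substituted carbon C3 was not the pairing the orbitals would prefer, and it expected a barrier somewhat above that of the most favourable alignment. And the lengths? The forecaster reasoned that C5 would carry the larger orbital coefficient and that C3 would be polarised toward accepting it. It expected C5-C3 to be the shorter of the two contacts at the transition state, and it expected N7-C4 to stay well separated. The forecaster concluded that both distances should be far longer than the final ring bonds.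

Now open the calculation. Here the level is ωB97M-V/def2-TZVP//B3LYP-D3(BJ)/def2-SVP in the gas phase, energies are told in electronic energy and a barrier is measured from the complex of the two partners, save where something else is named. Start with the whole step: the calculation gives a -110.7 kcal/mol reaction energy at ωB97M-V/def2-TZVP//B3LYP-D3(BJ)/def2-SVP in the gas phase, in electronic energy, between the minima at the two ends of the path. Which frontier pairing stands closer? The gap from the HOMO of partner A to the LUMO of partner B at B3LYP-D3(BJ)/def2-SVP, 6.5 eV, is larger than the gap from the HOMO of partner B to the LUMO of partner A at B3LYP-D3(BJ)/def2-SVP, 5.9 eV. What does it cost to reach the saddle point from the separated molecules? The 9.0 kcal/mol of electronic energy to distort partner A, the 5.2 kcal/mol of electronic energy to distort partner B and the electronic interaction energy of -11.5 kcal/mol between them add up to the barrier of 2.7 kcal/mol in electronic energy above the separated molecules at B3LYP-D3(BJ)/def2-SVP in the gas phase. For the height of the step, the calculation arrives at a 9.5 kcal/mol barrier at ωB97M-V/def2-TZVP//B3LYP-D3(BJ)/def2-SVP in the gas phase, in electronic energy, above the complex of the two partners. The blind forecast of 14.0 kcal/mol for the barrier in electronic energy above the complex of the two partners at ωB97M-V/def2-TZVP//B3LYP-D3(BJ)/def2-SVP in the gas phase turned out 4.5 kcal/mol too high.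

Turn next to the transition state and take the carbon-carbon contact, C5-C3. The optimised structure has C5-C3 at 2.42 Å at the transition state. The forecast of 2.20 Å for C5-C3 turned out 0.22 Å too short. What about the nitrogen-carbon contact? Here the structure shows N7-C4 at 2.33 Å. The forecast of 2.55 Å for N7-C4 turned out 0.22 Å too long. For scale, compare C5-C3 at 1.43 Å at the product end of the path and N7-C4 at 1.36 Å.

Lengths are one view of a bond, and bond orders are another: bond orders are Wiberg bond orders in the IAO basis and charges are IAO charges, at B3LYP-D3(BJ)/def2-SVP. The bond order of C5-C3 at the transition state, 0.20, and that of N7-C4, 0.21, are about the same. Inside the partners, the calculation has a bond order of 1.48 for N1-N7 at the transition state, a bond order of 2.02 for C5-N1 and a bond order of 2.63 for C3-C4. And where has the charge gone? Partner A has given up 0.06 e of charge at the transition state, and partner B has taken up 0.06 e of charge at the transition state. How far have the forming bonds come? C5-C3 stands at 15% of its change in bond order at the transition state, and N7-C4 stands at 16% of its change in bond order. The path has a single stage, with a synchronicity of 0.96 at the transition state. Where does that leave the transition state on the path? The blind forecast that the transition state would be early holds: the transition state is early.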